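In `O=[N+]([O-])c1ccc(-[c:9]2[n:3][n:11][cH:7][n:10][n:5]2)cc1.[CH:1]#[CH:6]>>O=[N+]([O-])c1ccc([C@@:9]23[N:3]=[N:11][C@@H:7]([N:10]=[N:5]2)[CH:6]=[CH:1]3)cc1`, the bonds to be made are C9-C1 and C7-C6. As drawn, from left to right, this step is a Diels-Alder reaction of an azine with an alkyne. The azine is a six-membered ring of four nitrogens and two carbons, running C9, N3, N11, C7, N10, N5 and back to C9, with C9 and C7 opposite each other across the ring. C9 carries a phenyl ring with a nitro group in the para position, and C7 carries a hydrogen. The nitro nitrogen has a formal positive charge and one of its oxygens a formal negative charge. The alkyne is acetylene itself: C1 and C6 are joined by a triple bond, and each bears one hydrogen. No bond is drawn as broken outright. Instead, C1-C6 drops to a double bond; C9-N3, C9-N5, N11-C7 and N10-C7 drop to single bonds; N3-N11 and N5-N10 rise to double bonds. The product is a bridged bicycle with C9 and C7 as bridgeheads, linked by three two-atom bridges: N3-N11, N5-N10 and C1-C6. Two new six-membered rings close through C1-C6, one running C9, C1, C6, C7, N11, N3 and the other C9, C1, C6, C7, N10, N5. C9 now bears the aryl group, N3, N5 and C1; C7 bears its hydrogen, N11, N10 and C6. Gas phase, electronic energies, barriers from the separated molecules; the geometries come from B3LYP-D3(BJ)/def2-SVP. This step's barrier reads 16.8 kcal/mol at M06-2X/def2-TZVP and 16.9 kcal/mol at ωB97M-V/def2-TZVP, a move by +0.1 kcal/mol. Computed alike, 182 steps of its class show a median move of -0.2 kcal/mol; between -0.7 kcal/mol and +0.2 kcal/mol fall eight of ten moves: this step lies inside that span. A small median move, -0.2 kcal/mol: the allowance is what to mind; for a next step of this class computed alike, add the class's median to its barrier at M06-2X/def2-TZVP and allow 0.5 kcal/mol either way for the barrier at ωB97M-V/def2-TZVP: it held in eight of ten or more of these steps. If nothing is added, this step's barrier at M06-2X/def2-TZVP is 0.1 kcal/mol off the one at ωB97M-V/def2-TZVP; the class's median added gives a sum of 16.6 kcal/mol, 0.3 kcal/mol away: within the allowance; for this one step adding the median widens the miss. None of the 182 steps counted is this step.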